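Look at the step as drawn, `[CH:2]#[N+:8][CH2-:5].C[N:3]=[CH2:9]>>C[N:3]1[CH2:5][N:8]=[CH:2][CH2:9]1`, and ask what sits on each reacting atom. C5 is a methylene end with a formal negative charge, bonded to N8, which bears a formal positive charge. C2 carries one hydrogen and stands at the other end of N8, joined to it by a triple bond. In the second molecule, C9 is a methylene end, double-bonded to N3, and N3 bears a methyl group.

As drawn, from left to right, this step is a 1,3-dipolar cycloaddition of a nitrile ylide to an imine.

Two bonds form, C2-C9 and C5-N3, while C2-N8 drops to a double bond and C9-N3 drops to a single bond. The product is a ring of five atoms, with the methyl group on one ring nitrogen.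

What does it cost to reach the saddle point of this step? And when somebody says "the barrier", which number do you write down? Start with the convention: what follows is electronic energy at ωB97M-V/def2-TZVP on geometries from B3LYP-D3(BJ)/def2-SVP in the gas phase wherever nothing else is named, with each barrier counted from the separated molecules. On that footing, the calculation gives a 6.1 kcal/mol barrier in electronic energy above the separated molecules at ωB97M-V/def2-TZVP//B3LYP-D3(BJ)/def2-SVP in the gas phase.

Now walk through the kinds of energy, one at a time. Take zero-point energy next, and you have an 8.1 kcal/mol barrier in electronic energy with zero-point energy above the separated molecules at ωB97M-V/def2-TZVP//B3LYP-D3(BJ)/def2-SVP in the gas phase. What about enthalpy? The step carries a 7.2 kcal/mol barrier in enthalpy above the separated molecules at ωB97M-V/def2-TZVP//B3LYP-D3(BJ)/def2-SVP in the gas phase. And free energy? The harmonic treatment yields a 19.3 kcal/mol barrier in free energy (harmonic, 1 atm) above the separated molecules at ωB97M-V/def2-TZVP//B3LYP-D3(BJ)/def2-SVP in the gas phase. Does the treatment of the low modes matter here? Handled after Grimme, they give a 19.4 kcal/mol barrier in free energy (low modes after Grimme, 1 atm) above the separated molecules at ωB97M-V/def2-TZVP//B3LYP-D3(BJ)/def2-SVP in the gas phase.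

The standard state comes next. The standard state of a free energy for a dissolved species is the reference concentration at which every species is taken to be present, and the number belongs to that concentration. Referred to it, the harmonic treatment yields a 17.4 kcal/mol barrier in free energy (harmonic, 1 M) above the separated molecules at ωB97M-V/def2-TZVP//B3LYP-D3(BJ)/def2-SVP in the gas phase. With the low modes after Grimme, the same saddle point carries a 17.5 kcal/mol barrier in free energy (low modes after Grimme, 1 M) above the separated molecules at ωB97M-V/def2-TZVP//B3LYP-D3(BJ)/def2-SVP in the gas phase.

Where does the step lead? The path has a -57.8 kcal/mol reaction energy in electronic energy between the minima at the two ends of the path at B3LYP-D3(BJ)/def2-SVP in the gas phase. The step shows a -64.2 kcal/mol reaction energy in electronic energy between the minima at the two ends of the path at ωB97M-V/def2-TZVP//B3LYP-D3(BJ)/def2-SVP in the gas phase.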